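The bonds to make and break, called by their atom labels, can be read straight from the drawing: `CCOC(=O)/[CH:1]=[CH:3]/[CH2:8][S@@:5](C)=[O:9]>>CCOC(=O)[C@@H:1]([CH:3]=[CH2:8])[O:9][S:5]C`. The step drawn here, read from left to right, is a [2,3]-sigmatropic rearrangement of an allylic sulfoxide or selenoxide (the Mislow-Evans type).

C1-O9 has to form and C8-S5 has to break. The starting material, `CCOC(=O)/[CH:1]=[CH:3]/[CH2:8][S@@:5](C)=[O:9]`, is an ethyl ester. C1 stands directly on the ester carbonyl carbon and carries one hydrogen. A double bond, drawn trans, joins C1 to C3, which also carries one hydrogen. C3 is joined to C8, a methylene carbon with two hydrogens. C8 is bonded to the sulfur, S5, which carries a methyl group and a double bond to the oxygen, O9. The drawing specifies the configuration at S5, the one stereocentre of the starting material. The ester group and the sulfur therefore stand at opposite ends of the three-carbon unit C1, C3, C8.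

Three other bonds change their order in the same step. C1-C3 drops to a single bond. C3-C8 rises to a double bond. S5-O9 drops to a single bond. At the saddle point the reacting atoms C1, C3, C8, S5 and O9 form a ring of five atoms, with the ester carbonyl group s-cis to the reacting C1-C3 double bond.

The product, `[CH2:8]=[CH:3][C@@H:1]([O:9][S:5]C)C(=O)OCC`, is a sulfenate ester. New in it are the link from C1 to O9 and a terminal double bond between C3 and C8. C1 now bears the ester group, O9, C3 and one hydrogen, and it is the stereocentre of the product, with its configuration drawn. S5 now bears O9 and the methyl group.

Both barriers count from the reactant at its lowest located minimum, at B3LYP-D3(BJ)/def2-SVP in the gas phase, with geometries and harmonic frequencies of that level; in this class one molecule passes through the saddle point. The energy that vibrations keep at absolute zero, the zero-point energy, differs between starting point and saddle point: that difference is added. 12.6 kcal/mol in electronic energy, 11.6 kcal/mol with zero-point energy: a correction of -1.0 kcal/mol. 114 reactions of the class are counted: their median correction is -0.7 kcal/mol, and four of five run from -1.0 kcal/mol to -0.5 kcal/mol. For a further reaction of the class: its electronic barrier less 0.7 kcal/mol, margin 0.3 kcal/mol: enough in at least four of five counted reactions. Here: 12.6 kcal/mol less 0.7 kcal/mol leaves 11.9 kcal/mol, against 11.6 kcal/mol computed: 0.3 kcal/mol apart, inside the margin. On the same geometries the more reliable ωB97M-V/def2-TZVP gives this step an electronic barrier of 26.6 kcal/mol.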